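The step as drawn, `Fc1ccc([C:7]2=[CH:5][CH2:9][CH2:1]2)cc1>>Fc1ccc([C:7]([CH:5]=[CH2:9])=[CH2:1])cc1`, carries one substituent on its reacting atoms: a para-fluorophenyl group on C7. As drawn, from left to right, this step is an electrocyclic ring opening of a cyclobutene. In the reactant, four carbons make up a four-membered ring, in the sequence C7, C5, C9, C1, and C1 is bonded back to C7. The double bond of this ring is C5-C7. C7 bears the aryl group and no hydrogen, so the benzene ring is attached directly to one end of that double bond. C5, at the other end, bears one hydrogen and no other group. C9 and C1 are the two methylene carbons of the ring, joined to each other by the single bond C9-C1, and each bears two hydrogens and nothing else. The fluorine stands on the benzene ring, at the carbon opposite the one joined to C7, outside the set of atoms whose bonds change. Both sides of the reaction hold the same atoms, and no second reactant enters. C9-C1 breaks, and the four-membered ring is lost with it. C9-C5 rises to a double bond, C7-C1 rises to a double bond, and C5-C7 drops to a single bond. The product is an open chain: C1 is now a terminal methylene doubly bonded to C7, which keeps the aryl group, and C9 is a terminal methylene doubly bonded to C5, which keeps its hydrogen. On geometries from B3LYP-D3(BJ)/def2-SVP throughout: electronic energies in the gas phase, with barriers from the reactant at its lowest located minimum. Between B3LYP/def2-SVP and B3LYP-D3(BJ)/def2-SVP this step's barrier moves by -0.7 kcal/mol: from 36.2 kcal/mol to 35.5 kcal/mol. The class's own record, 208 steps computed alike: a median move of -0.7 kcal/mol, eight of ten from -1.0 kcal/mol to +0.1 kcal/mol: this step lies inside that span. In eight of ten or more of these steps the class's median, added to the barrier at B3LYP/def2-SVP, gave the barrier at B3LYP-D3(BJ)/def2-SVP to within 0.8 kcal/mol: on a next step of the class computed alike allow for that much. On this step itself 36.2 kcal/mol with the median added gives 35.5 kcal/mol, 0.0 kcal/mol from the 35.5 kcal/mol at B3LYP-D3(BJ)/def2-SVP: within that allowance.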